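Let us start with what the forecaster could see, and what it could not. It could see the drawn structures, the list of bonds that change, and the kind of barrier that was asked for. It could see no number of the calculation at all. You are in the same position for a moment, so look at the reaction with me: `C#[C:2][C@H:1](N)[C:3](=[O:9])[NH2:6]>>N[CH:1]=[C:3]=[O:9].C#[C:2][NH2:6]`.

What happens on the page? The reactant `C#[C:2][C@H:1](N)[C:3]([NH2:6])=[O:9]` carries, on the stereogenic carbon C1, an amino group, an ethynyl group attached through C2, and a primary amide built from C3, O9 and N6. Two bonds break and one forms. C1-C2 breaks, C3-N6 breaks, and N6-C2 forms. The ethynyl group therefore moves from carbon to the amide nitrogen and leaves with it as `C#[C:2][NH2:6]`. What remains is `N[CH:1]=[C:3]=[O:9]`, in which C1-C3 is drawn as a double bond. Four of the labelled atoms, C1, C2, N6 and C3, make up the ring at the transition state, and O9 stands outside it.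

How did the forecast run from there? The forecaster reasoned that two strong single bonds are given up for one new single bond and one new pi bond. It reasoned that both fragments are high in energy, so the step should cost energy overall. It also thought that a transfer across four centres should suffer from poor orbital overlap, so the barrier should lie above ordinary pericyclic values. The forecaster argued that the pi system of the ethynyl group could bridge between C1 and N6. It thought that the amino group on C1 could help the developing ketene carbon, and it expected these aids only to moderate the cost. For the geometry, the forecaster inferred that a costly step should have a product-like saddle point. It pictured C1-C2 as clearly stretched, and it expected N6-C2 to be fairly short already, with C2 bridging unevenly toward nitrogen.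

Now to the optimised saddle point, bond by bond. Where is the migrating carbon with respect to nitrogen? The new bond appears as N6-C2 measuring 1.45 Å at the transition state. On this distance, the forecast of 1.95 Å for N6-C2 came out 0.50 Å too long. And the bond that C2 leaves? At the start you have C1-C2 measuring 1.47 Å at the reactant end of the path, and the saddle point shows C1-C2 measuring 2.00 Å at the transition state. The forecast of 2.15 Å for C1-C2 came out 0.15 Å too long, which counts as a hit. The amide bond is found as C3-N6 measuring 1.66 Å.

Which motion carries the system over the top? The saddle point has a single imaginary frequency of 517i cm-1, and of the stretching of the three forming and breaking bonds in the imaginary mode, C1-C2 makes up 89%.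

Lengths are one measure; bond orders are another. A word on terms: charges are IAO charges and bond orders are Wiberg bond orders in the IAO basis, at B3LYP-D3(BJ)/def2-SVP. How far has each bond come? For the new bond, N6-C2 has covered 76% of the way to its product bond order at the transition state. For the two breaking bonds, C1-C2 has covered 59% of the way to its product bond order, and C3-N6 has covered 48% of the way to its product bond order. Across all of them, the three forming and breaking bonds have made 61% of their change in bond order on average. As to where the saddle point lies, the blind forecast that the transition state would be late holds: the transition state is late.

That leaves the height. One convention before any energy: unless something else is named, an energy here is an electronic energy at ωB97M-V/def2-TZVP on geometries from B3LYP-D3(BJ)/def2-SVP in the gas phase, and a barrier is counted from the minimum at the reactant end of the path. What does the other functional say on the same geometries? It yields a barrier of 92.5 kcal/mol in electronic energy above the minimum at the reactant end of the path at M06-2X/def2-TZVP//B3LYP-D3(BJ)/def2-SVP in the gas phase. The reference calculation arrives at a barrier of 92.2 kcal/mol in electronic energy above the minimum at the reactant end of the path at ωB97M-V/def2-TZVP//B3LYP-D3(BJ)/def2-SVP in the gas phase. Against that number, the blind forecast of 70.0 kcal/mol for the barrier in electronic energy above the minimum at the reactant end of the path at ωB97M-V/def2-TZVP//B3LYP-D3(BJ)/def2-SVP in the gas phase came out 22.2 kcal/mol too low.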